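Take the step as drawn, and start with the groups on its reacting atoms: `Brc1ccc(/[N:2]=[CH:5]/[O:4][c:3]2ccccc2)cc1>>Brc1ccc([N:2]([CH:5]=[O:4])[c:3]2ccccc2)cc1`. As drawn, from left to right, this step is a Chapman rearrangement.

What is the reactant? It is an aryl formimidate, `Brc1ccc(/[N:2]=[CH:5]/[O:4][c:3]2ccccc2)cc1`: a chain of three atoms, N2, C5 and O4, with a benzene ring at either end. Which groups sit on N2? N2 carries a benzene ring with a bromine atom para to the nitrogen, and a double bond joins it to C5. What does C5 bear? It has one hydrogen, the double bond to N2 and a single bond to O4. O4 links C5 to C3, and C3 is a ring carbon of the second benzene ring, an unsubstituted phenyl group. C3 bears no hydrogen: its neighbours are O4 and two ring carbons. The bromine stands on the ring at N2, and the ring at O4 carries no substituent.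

Which bonds must change? Look at the two sides and you find the same atoms on each: nothing enters or leaves, and the two molecules are isomers. The C3-O4 bond breaks. A new bond, C3-N2, forms between the ring carbon and the nitrogen. C5-N2 drops to a single bond, and O4-C5 rises to a double bond. Both benzene rings come through as drawn, with C3 still a member of its ring. On the right stands a formamide, `[O:4]=[CH:5][N:2]([c:3]1ccccc1)c1ccc(Br)cc1`: its nitrogen N2 now bears two aryl rings and the formyl carbon C5.

Barriers from the reactant at its lowest located minimum, in electronic energy, in the gas phase, on geometries optimised at B3LYP-D3(BJ)/def2-SVP. The barrier of this step: 44.8 kcal/mol at B3LYP-D3(BJ)/def2-SVP; 45.4 kcal/mol at ωB97M-V/def2-TZVP; the move, +0.6 kcal/mol. For that change the class's median is +0.3 kcal/mol over 102 steps computed alike; eight of ten lie between -0.8 kcal/mol and +1.2 kcal/mol; this step lies inside that span. The class's median move, +0.3 kcal/mol, is small: what counts on a next step of this class computed alike is the allowance: the barrier at B3LYP-D3(BJ)/def2-SVP with the median added came within 1.1 kcal/mol of the barrier at ωB97M-V/def2-TZVP in eight of ten or more of these steps. On this step itself 44.8 kcal/mol with the median added gives 45.1 kcal/mol, 0.3 kcal/mol from the 45.4 kcal/mol at ωB97M-V/def2-TZVP: within that allowance.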